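`C/[CH:10]=[CH:8]\Cl.Fc1cc(F)cc([C:5](=[O:6])[O:3][OH:1])c1>>C[C@@H:10]1[C@H:8](Cl)[O:1]1.Fc1cc(F)cc([C:5]([OH:6])=[O:3])c1`

`C/[CH:10]=[CH:8]\OC(F)(F)F.Fc1cc(F)cc([C:5](=[O:6])[O:3][OH:1])c1>>C[C@@H:10]1[C@H:8](OC(F)(F)F)[O:1]1.Fc1cc(F)cc([C:5]([OH:6])=[O:3])c1`

Read from left to right, both reactions drawn here are of one class: each is an epoxidation of an alkene by a peracid (the Prilezhaev reaction).

One group is changed between the two structures: the chloro member carries a chlorine atom on C8, and the trifluoromethoxy member carries a trifluoromethoxy group there, bonded to C8 through its own oxygen. Everything else in the two drawings is identical. The alkene in each member is a propene: C10 bears the methyl group and one hydrogen, C8 bears the changed group and one hydrogen, and C10 and C8 are joined by the double bond. The oxidant in both members is the same peracid, a benzoic peracid with two fluorines on its ring. Its peroxy chain runs from the carbonyl carbon C5 through O3 to O1, which holds H1, and O6 is the carbonyl oxygen on C5.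

In both members three bonds form, C10-O1, C8-O1 and H1-O6, and two break, O1-H1 and O1-O3. C10-C8 drops to a single bond, C5-O6 drops to a single bond, and O3-C5 rises to a double bond. The changed group sits directly on a reacting atom. C8 is one of the two carbons that bond to O1. The bond that ties the group to C8 stays in place, and nothing inside the group changes. The products are an epoxide, a three-membered ring that keeps the methyl group and the changed group, and the benzoic acid with the same two ring fluorines.

The energies in both media rest on the geometries optimised in the gas phase; two barriers that lie 1.0 kcal/mol or less apart count as too close to call; both members' barriers are counted from the separated molecules; electronic energy and the level B3LYP-D3(BJ)/def2-SVP hold for every barrier here. The chloro member comes to a barrier of 12.2 kcal/mol in the gas phase, the trifluoromethoxy member to one of 11.1 kcal/mol: the two lie 1.1 kcal/mol apart, and the trifluoromethoxy member has the lower barrier. In a conductor-like polarizable continuum model of acetonitrile, the chloro member has a barrier of 10.3 kcal/mol and the trifluoromethoxy member one of 8.5 kcal/mol; the gap is 1.8 kcal/mol, and the lower barrier is the trifluoromethoxy member's. The chloro member's barrier moves by -1.9 kcal/mol from the gas phase to the conductor-like model of acetonitrile, the trifluoromethoxy member's by -2.6 kcal/mol; the gap between the two, counted as the trifluoromethoxy member's barrier less the chloro member's, changes from -1.1 kcal/mol to -1.8 kcal/mol, by 0.7 kcal/mol. Taking the counted pairs of the class together, 539 pairs of 397 reactions, 1.7 kcal/mol is the median size of a barrier's move and 0.5 kcal/mol that of a gap's; eight of ten gaps move by 1.3 kcal/mol or less; counted over the 380 pairs whose gap is called in the gas phase: the same order in the conductor-like model of acetonitrile in 320, the other order in 3, too close to call in 57; this pair is one of those counted. Should a further pair of this class come up, the gap in the conductor-like model of acetonitrile is usually found within 1.3 kcal/mol of the gap in the gas phase; the barriers themselves move at least twice as far: 1.7 kcal/mol in the median against 0.5 kcal/mol; the 1.3 kcal/mol comes from the spread of the gaps' moves and holds nothing of the error of the continuum model. This pair's own move of the gap, 0.7 kcal/mol, lies within the 1.3 kcal/mol of eight in ten; the order of the two holds, with the trifluoromethoxy member the lower in the gas phase as in the conductor-like model of acetonitrile.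

How often such an estimate holds was counted on some computed cases of the class; for further cases it may hold less often.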